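Three groups sit around the reacting atoms of `C[C:8](=O)[O:2]/[C:4](C)=[N:1]/C1CCCC1>>C[C:8](=O)[N:1](C1CCCC1)[C:4](C)=[O:2]`: an acetyl group on O2, a methyl group on C4 and a cyclopentyl group on N1. The step drawn here, read from left to right, is a Mumm rearrangement. The reactant is an isoimide. Its carbon C4 has three partners: the methyl group, O2 through a single bond and N1 through a double bond. O2 is a bridging oxygen with two single bonds, one to C4 and one to C8. C8 is the carbonyl carbon of the acetyl group; it bears a methyl group and a doubly bonded oxygen, which carries no label and stays on C8 in the drawn product. N1 has two partners, C4 and the cyclopentyl group, and bears no hydrogen. The cyclopentyl ring has five carbon atoms. The molecule carries no formal charge, and no hydrogen atom changes its place. The chain from C8 through O2 and C4 to N1 has four atoms, and its two ends, C8 and N1, are unbonded in the reactant. In this step one bond forms and one breaks. N1-C8 forms and O2-C8 breaks, so the acetyl group passes from oxygen to nitrogen across C4. C4-O2 rises to a double bond, and C4-N1 drops to a single bond. The product is an imide: N1 now bears the cyclopentyl group and two acyl carbons, C4 and C8, and O2 is the carbonyl oxygen of C4. Electronic energies in the gas phase, barriers from the reactant at its lowest located minimum; both levels on geometries from B3LYP-D3(BJ)/def2-SVP. 20.8 kcal/mol at M06-2X/def2-TZVP, 18.6 kcal/mol at ωB97M-V/def2-TZVP: this step's barrier moves by -2.2 kcal/mol between the two. Eight of ten of the 96 steps of its class computed alike show a move between -2.9 kcal/mol and -2.1 kcal/mol, with a median of -2.5 kcal/mol: this step lies inside that span. Add the class's median to a barrier at M06-2X/def2-TZVP: in eight of ten or more of these steps the sum lay within 0.4 kcal/mol of the barrier at ωB97M-V/def2-TZVP; on a next step of the class allow for as much. This step's own sum, 18.3 kcal/mol, misses its barrier at ωB97M-V/def2-TZVP by 0.3 kcal/mol: within the allowance; with nothing added the two barriers lie 2.2 kcal/mol apart; this step is one of the 96 steps counted.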